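The bonds to be made and broken are read from the labelled reaction `C[C:8](C[CH:2]=O)=[C:6](N)N>>C[C@:8]1([CH:6](N)N)C[C:2]1=O`. The class of this step gathers steps that start from one molecule, drawn from a public data set and recomputed at one level, in each of which, as here, a carbon-carbon bond forms, a carbon-hydrogen bond forms, a carbon-hydrogen bond breaks and a carbon-carbon double bond becomes a single bond. The class takes in which changing bonds share an atom and leaves out all else in a structure; in size the members go up to 9 non-hydrogen atoms. The reactant is an aldehyde whose carbonyl carbon C2 bears the oxygen and the hydrogen H2 and is joined through a methylene group to C8. C8 carries a methyl group and is double-bonded to C6, and C6 carries two amino groups. Two bonds form, C6-H2 and C8-C2, and one breaks, C2-H2. C6-C8 drops to a single bond. At the saddle point the reacting atoms C2, H2, C6 and C8 form a ring of four atoms. The product is a cyclopropanone: the new bond C8-C2 closes a ring of three carbons, made up of C8, C2 and the methylene carbon. In this ring C2 is the ketone carbon, and C8 is a stereocentre bearing the methyl group and C6. C6 is now a saturated carbon bearing the former H2 and the two amino groups. In this class one molecule passes through the saddle point; its barriers here are measured from the minimum at the reactant end of the path, at B3LYP-D3(BJ)/def2-SVP, gas phase, on that level's own geometries and harmonic frequencies. To the electronic barrier is added the change in zero-point energy, the energy that a molecule's vibrations keep even at absolute zero. With zero-point energy the barrier of this step reads 62.3 kcal/mol, in electronic energy 65.2 kcal/mol: they differ by the correction, -2.9 kcal/mol. Over 53 counted steps of the class: a median correction of -3.5 kcal/mol, -4.1 kcal/mol to -2.7 kcal/mol for four in five; this step's correction lies inside that range. Taking 3.5 kcal/mol off the electronic barrier of each of these steps gave the one with zero-point energy to within 0.8 kcal/mol in at least four cases in five: the margin to keep. For this step the median correction gives 61.7 kcal/mol, the computed barrier 62.3 kcal/mol: a gap of 0.6 kcal/mol, inside the margin.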